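`[H]/[N:2]=[C:5](/[CH:11]=[N:7]\O)[NH:3]N>>N[NH:3][N:7](O)[CH:11]=[C:5]=[NH:2]` is the first reaction. N3-N7 forms and N3-C5 breaks. `C[N:8]1[C@H](C#N)[C@@H:10]1C>>C[NH+:8]1[C@H](C#N)[C-:10]1C` is the second reaction. N8-H10 forms and C10-H10 breaks. One bond is made and one bond is cut in each case. I want to go through both drawings atom by atom and see what sits around those bonds.

The starting molecule of the first reaction, `[H]/[N:2]=[C:5](/[CH:11]=[N:7]\O)[NH:3]N`, is an open chain built around C5. C5 carries three things. One is a double bond to N2, an imine nitrogen with one hydrogen. One is a single bond to N3, the inner nitrogen of a hydrazine group whose other end is a free amino group. The third is a single bond to C11. C11 holds one hydrogen and is doubly bonded to N7, and N7 bears a hydroxyl group; that end of the chain is an oxime. In the change, N3 lets go of C5 and takes hold of N7, carrying its hydrogen and its amino group along. C5-C11 rises to a double bond and C11-N7 drops to a single bond. N2 is drawn doubly bonded to C5 on both sides of the arrow. In the product, `N[NH:3][N:7](O)[CH:11]=[C:5]=[NH:2]`, C5 sits between two double bonds in a row, a ketenimine. N7 now holds the hydroxyl group, C11 and N3, and three nitrogens stand in a row joined by single bonds. At the transition state N3, C5, C11 and N7 make a ring of four, and N2 stands outside it. All six hydrogens stay on the atoms that held them at the start: one on N2, one on C11, one on N3, one on the oxygen and two on the amino nitrogen.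

The second reaction starts from a three-membered ring of one nitrogen and two carbons, an aziridine. In `C[N:8]1[C@H](C#N)[C@@H:10]1C`, N8 is the ring nitrogen and bears a methyl group. C10 is a ring carbon with a methyl group and H10. The other ring carbon has a cyano group and one hydrogen. H10 moves from C10 to N8, its neighbour in the ring. The ring stays closed, and the two methyl groups and the cyano group stay where they were. In the product, `C[NH+:8]1[C@H](C#N)[C-:10]1C`, N8 has four bonds and a formal positive charge, and C10 has three bonds and a formal negative charge, side by side in the ring. The starting ring has eight bonds to hydrogen: three in each methyl group, one on the carbon with the cyano group, and the one from C10 to H10.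

Put the two drawings next to each other. In both, a single molecule rearranges into a single isomer; nothing is added and nothing leaves. In both, something that sat on a carbon ends up on a nitrogen. What travels is different: a nitrogen with its amino tail in the first reaction, a lone hydrogen in the second. The route is different too. The migrating nitrogen of the first reaction passes over one carbon to reach its new partner, while the hydrogen of the second reaction steps to the atom directly next door. The first reaction moves a double bond along the chain and leaves every atom drawn neutral. The second reaction has no double bond to move, keeps the triple bond of its cyano group untouched, and writes a plus and a minus on two neighbouring ring atoms. One skeleton is an open chain with four nitrogens and one oxygen, the other a small ring with carbon substituents.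

Sorting the pair by what moves, one or more of the bonds that form or break in the second reaction end at a hydrogen atom, in the first reaction none does; both start from one molecule and end as one.

Each barrier is counted from the minimum at the reactant end of the path; all stand at ωB97M-V/def2-TZVP on geometries from B3LYP-D3(BJ)/def2-SVP in the gas phase. Zero-point and thermal terms come from a frequency calculation at B3LYP-D3(BJ)/def2-SVP, at 298.15 K. From electronic energy to free energy, the first reaction's barrier in kcal/mol reads 80.7 (electronic energy), 78.2 (zero-point energy added), 77.9 (enthalpy), 79.0 (free energy, harmonic, 1 atm), 78.7 (free energy, low modes after Grimme, 1 M). For the second reaction, in kcal/mol: 77.9 in electronic energy, 74.1 with zero-point energy, 74.2 as an enthalpy, 73.9 as a free energy (harmonic, 1 atm), 73.9 as a free energy (low modes after Grimme, 1 M). From 1 atm to 1 M neither free-energy barrier moves: in each reaction one species becomes one saddle point. The low modes' treatment after Grimme moves the first reaction's barrier by about -0.2 and the second's by about 0.0 kcal/mol in the last step, apart from the standard state.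

For the hydrazine shift and the hydrogen shift side by side, the calculation finds that with zero-point energy the second reaction's barrier changes by -3.8 and the first reaction's by -2.5 kcal/mol: the lower step, by 1.3 kcal/mol, is the second reaction's. Turning to the bonds to hydrogen in the two drawings, the first reaction has six modes above 2,500 cm-1 in the reactant and six at the saddle point; the second has eight and seven; in both the first count equals the number of bonds to hydrogen atoms; C10-H10, the one bond to hydrogen that breaks in the second reaction, stands beside one such mode that is missing at its saddle point; the first reaction has no bond to hydrogen that breaks and keeps every such mode. Taken apart for the open chain and for the aziridine, the first reaction's zero-point step has 0.0 from the modes above 2,500 cm-1 and -2.5 kcal/mol from all other modes together, the second's -4.5 and +0.7 kcal/mol: the part of the modes above 2,500 cm-1 is the lower in the second reaction, by 4.5 kcal/mol. My pair sets a nitrogen shift beside a hydrogen shift, and the zero-point step is the lower where a hydrogen is among the atoms whose bonds form or break, as in 79 of 100 pairs of this kind. In the second reaction the bond to hydrogen that is being broken has lost its stiff stretch at the saddle point: that motion has become the way over the barrier; half a quantum of a stretch near 3,000 cm-1, some 4 kcal/mol, is no longer there to be paid. The hydrazine shift of the open chain comes next: among the 2,894 reactions from one molecule with no hydrogen among the atoms whose bonds form or break, whose changing bonds close a ring of four, the zero-point step has a median of -1.9 and its first and last tenth at -3.3 and -0.8 kcal/mol: the first reaction's, -2.5 kcal/mol, lies between these two tenths. Beside it stands the aziridine's hydrogen shift from carbon to nitrogen: among the 624 reactions from one molecule, where a hydrogen goes from carbon to nitrogen, the zero-point step has a median of -3.9 and its first and last tenth at -4.9 and -3.1 kcal/mol: the second reaction's, -3.8 kcal/mol, lies between these two tenths. Setting the open chain against the aziridine one final time, the first reaction's barrier is the higher in both: by 2.8 kcal/mol in electronic energy and by 4.8 kcal/mol in free energy (low modes after Grimme, 1 M), a gap wider by 2.0 kcal/mol.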